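I start with what is drawn: `C[C:10](C)=[CH:7][N+](=O)[O-].CC(C)[C:2](=[O:5])[O:3][OH:6]>>C[C:10]1(C)[C@@H:7]([N+](=O)[O-])[O:6]1.CC(C)[C:2]([OH:5])=[O:3]`. The alkene is `C[C:10](C)=[CH:7][N+](=O)[O-]`. C10 carries two methyl groups. C7 carries the nitro group and one hydrogen. The peroxy acid here is `CC(C)[C:2](=[O:5])[O:3][OH:6]`, with the isopropyl group on C2. The other member puts a 4-chlorophenyl group on C2, in `O=C(OO)c1ccc(Cl)cc1`. The alkene stays the same.

I read the bonds next. O6 is the outer peroxide oxygen and carries H6. C10-O6 forms and C7-O6 forms. O6-O3 breaks and O6-H6 breaks. H6-O5 forms.

Now I place the change. The varied group touches neither O6 nor the alkene carbons. It is bonded to C2, and C2 is bonded to O3 and O5, both of which take part in the bond changes.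

The forecaster reasoned that the peroxy acid would act as the electrophile and the alkene as the nucleophile. The forecaster thought the nitro group would make the alkene a poor nucleophile. It reasoned that the electrophilic power of O6 would then decide the reaction. The forecaster argued that a pull of electron density away from the carbonyl and peroxide oxygens should weaken O6-O3 and lower the barrier. It expected the 4-chlorophenyl group to pull in this way. It expected the isopropyl group to be a mild donor. The forecaster concluded that the 4-chlorophenyl peroxy acid should have the lower barrier. It guessed that the distance from C2 to O6 should limit the gap.

Unless something else is named, barriers are counted from the separated molecules and given in electronic energy, in the gas phase, at ωB97M-V/def2-TZVP//B3LYP-D3(BJ)/def2-SVP. The blind forecast that the 4-chlorophenyl member would have the lower barrier holds: the barrier in electronic energy above the separated molecules at ωB97M-V/def2-TZVP//B3LYP-D3(BJ)/def2-SVP in the gas phase for the 4-chlorophenyl member, 25.8 kcal/mol, is lower than that for the isopropyl member, 27.8 kcal/mol. Now the gap itself. The barrier in electronic energy above the separated molecules at ωB97M-V/def2-TZVP//B3LYP-D3(BJ)/def2-SVP in the gas phase of the isopropyl member lies 2.0 kcal/mol above that of the 4-chlorophenyl member. The blind forecast of 1.8 kcal/mol for the gap by which the 4-chlorophenyl member would lie below the other, both barriers taken in electronic energy above the separated molecules at ωB97M-V/def2-TZVP//B3LYP-D3(BJ)/def2-SVP in the gas phase, came out 0.2 kcal/mol too small, which counts as a hit.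

Next I open up each transition state. Bond orders are Wiberg bond orders in the IAO basis and charges are IAO charges, at B3LYP-D3(BJ)/def2-SVP. The transition state is early in both members. The isopropyl member shows C10-O6 at 1.94 Å and C7-O6 at 2.05 Å and H6-O5 at 1.54 Å and O6-H6 at 1.03 Å and O6-O3 at 1.87 Å at the transition state of the isopropyl member. The 4-chlorophenyl member shows C10-O6 at 2.02 Å and C7-O6 at 2.02 Å and H6-O5 at 1.53 Å and O6-H6 at 1.03 Å and O6-O3 at 1.85 Å at the transition state of the 4-chlorophenyl member. The two members are about the same in the H6-O5 distance, the O6-H6 distance, the O6-O3 distance, the charge on C10, the charge on C7, the charge on O6, the charge on H6, the charge on O3 and the charge on O5, all at the transition state.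

I begin with O6-O3, on the side of C2. At the transition state of the isopropyl member, H6-O5 is less advanced than O6-O3, and O6-O3 is further along than H6-O5 at the transition state of the 4-chlorophenyl member. I commit to the same check against O6-H6. At the transition state of the isopropyl member, O6-H6 is less advanced than O6-O3, and O6-O3 is further along than O6-H6 at the transition state of the 4-chlorophenyl member.

Then H6, between its two oxygens. H6-O5 at the transition state of the isopropyl member, 1.54 Å, is longer than O6-H6, 1.03 Å, and H6-O5 at the transition state of the 4-chlorophenyl member, 1.53 Å, is longer than O6-H6, 1.03 Å.

Now I go to the two bonds on the alkene carbons. C10-O6 at the transition state of the isopropyl member, 1.94 Å, is shorter than that bond at the transition state of the 4-chlorophenyl member, 2.02 Å. I compare them inside each member. C10-O6 at the transition state of the isopropyl member, 1.94 Å, is shorter than C7-O6, 2.05 Å. C10-O6 at the transition state of the 4-chlorophenyl member, 2.02 Å, and C7-O6, 2.02 Å, are about the same. I set both against O6-H6. At the transition state of the isopropyl member, C10-O6 is further along than O6-H6, and C10-O6 is further along than O6-H6 at the transition state of the 4-chlorophenyl member. At the transition state of the isopropyl member, O6-H6 is less advanced than C7-O6, and at the transition state of the 4-chlorophenyl member, O6-H6 is less advanced than C7-O6.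

Now the end of the step. The reaction energy in electronic energy between the separate, relaxed molecules of the two sides at ωB97M-V/def2-TZVP//B3LYP-D3(BJ)/def2-SVP in the gas phase for the 4-chlorophenyl member, -52.6 kcal/mol, is lower than that for the isopropyl member, -51.3 kcal/mol. I take one more look at the barriers. The barrier in electronic energy above the separated molecules at B3LYP-D3(BJ)/def2-SVP in the gas phase for the 4-chlorophenyl member, 14.7 kcal/mol, and that for the isopropyl member, 15.4 kcal/mol, are about the same.

Does the C10-O6 distance at the transition state go along with the barrier in this pair?

In this pair the lower barrier in electronic energy above the separated molecules at ωB97M-V/def2-TZVP//B3LYP-D3(BJ)/def2-SVP in the gas phase goes with the longer C10-O6 distance at the transition state.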